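Student: How high is the barrier for this ring opening, and what does each level of theory say about it?

Tutor: Let us begin with what the drawing shows. The reactant `COC[C@@:9]1(C)[O:8][O:1][O:6][CH2:5]1` holds a five-membered ring made of two carbon atoms and three oxygen atoms in a row. C9 is a ring carbon that bears a methyl group and a methoxymethyl group; its ring neighbours are O8 and C5. C5 is a plain methylene carbon, bonded to C9 and to O6. The middle oxygen, O1, is bonded to O8 and to O6.

Now look at the products. One is `[O+:6]([O-:1])=[CH2:5]`, which keeps C5, O6 and O1 and is drawn with a positive formal charge on O6 and a negative one on O1. The other is the ketone `COC[C:9](C)=[O:8]`, which keeps C9, O8 and both side groups. To get there, C5-C9 breaks and O1-O8 breaks, so the ring falls into two fragments. In the drawn structures C5-O6 rises to a double bond, and O8-C9 rises to a double bond as well. The methyl and methoxymethyl groups take no part in the bond changes; they simply stay on C9.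

The saddle point and the minima on both sides were optimised at B3LYP-D3(BJ)/def2-SVP, and every other level is a single point on those geometries. Two things are open. How high is the barrier at each level? And how does each value stand against that of the geometry's own level?

A convention comes before any energy: barriers are counted from the reactant at its lowest located minimum; unless something else is named they are given in electronic energy, in the gas phase, at B3LYP-D3(BJ)/def2-SVP.

For the barriers, on the geometries optimised at B3LYP-D3(BJ)/def2-SVP, the saddle point's and those of the minima on both sides, the barrier in electronic energy above the reactant at its lowest located minimum in the gas phase comes to 17.9 kcal/mol at B3LYP-D3(BJ)/def2-SVP, 18.3 kcal/mol at B3LYP-D3(BJ)/def2-TZVP, 23.4 kcal/mol at PBE0-D3(BJ)/def2-TZVP and 23.4 kcal/mol at ωB97X-D/def2-SVP.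

The reaction energies deserve a paragraph of their own. The geometry's own level yields a reaction energy in electronic energy between the separate, relaxed molecules of the two sides at B3LYP-D3(BJ)/def2-SVP in the gas phase that comes to 4.2 kcal/mol. With the other basis set one finds a reaction energy in electronic energy between the separate, relaxed molecules of the two sides at B3LYP-D3(BJ)/def2-TZVP//B3LYP-D3(BJ)/def2-SVP in the gas phase that comes to -1.1 kcal/mol. Next stands a reaction energy in electronic energy between the separate, relaxed molecules of the two sides at PBE0-D3(BJ)/def2-TZVP//B3LYP-D3(BJ)/def2-SVP in the gas phase that comes to 7.2 kcal/mol. The remaining single points return a reaction energy in electronic energy between the separate, relaxed molecules of the two sides at ωB97X-D/def2-SVP//B3LYP-D3(BJ)/def2-SVP in the gas phase that comes to 7.3 kcal/mol.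

Now the shifts of the barrier, in the same order of levels. To start, in electronic energy in the gas phase, the change from B3LYP-D3(BJ)/def2-SVP to B3LYP-D3(BJ)/def2-TZVP//B3LYP-D3(BJ)/def2-SVP moves the barrier, counted from the reactant at its lowest located minimum, by 0.4 kcal/mol, which counts as about the same. Then, in electronic energy in the gas phase, the change from B3LYP-D3(BJ)/def2-SVP to PBE0-D3(BJ)/def2-TZVP//B3LYP-D3(BJ)/def2-SVP raises the barrier, counted from the reactant at its lowest located minimum, by 5.5 kcal/mol. Finally, in electronic energy in the gas phase, the change from B3LYP-D3(BJ)/def2-SVP to ωB97X-D/def2-SVP//B3LYP-D3(BJ)/def2-SVP raises the barrier, counted from the reactant at its lowest located minimum, by 5.5 kcal/mol.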